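Let us start with the bonds that have to be made and broken in `C[C:4]1=[CH:9][CH2:1][CH2:7]1>>C[C:4]([CH:9]=[CH2:1])=[CH2:7]`, and let us call them by their labels. Which bond is broken? C1-C7 breaks. Which bonds change their order? C1-C9 rises to a double bond, C4-C7 rises to a double bond, and C9-C4 drops to a single bond. Is any new pair of atoms joined? No: every pair of bonded carbons in the product is bonded in the reactant as well, so this is a ring opening.

Now read the reactant with me at the board. It is a four-membered ring of carbon atoms with a methyl group outside the ring. Walk round the ring: C4, C9, C1, C7, and back to C4. You will see that C4 carries the methyl group and shares the ring's double bond with C9, while C1 and C7 are methylene groups joined to each other by a single bond.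

What does the product look like? Break C1-C7 and the ring is gone: you are left with an open chain of the same carbons, running C1, C9, C4, C7. Count the valences at each end. C1 has two hydrogens and C9 as its one carbon neighbour, so C1-C9 has to be double. C7 has two hydrogens and C4 as its one carbon neighbour, so C4-C7 has to be double. C9 and C4 then have one valence each left for the bond between them, and that bond is single. The result is a diene with the methyl group still on C4. One bond breaks and three others change their order, all in the one step. How high is the pass on the way from the ring to the chain?

Each number in a solvent rests on single points at the gas-phase geometries, in electronic energy at B3LYP-D3(BJ)/def2-SVP, and is set against the gas phase; the barrier is counted from the minimum at the reactant end of the path; up to 0.5 kcal/mol counts as about the same. The calculation gives this ring opening a barrier of 36.9 kcal/mol in the gas phase. In the conductor-like model acetonitrile lowers the barrier by 0.2 kcal/mol and toluene lowers it by 0.1 kcal/mol: both count as about the same as in the gas phase. In SMD acetonitrile raises the barrier by 0.8 kcal/mol and toluene raises it by 1.0 kcal/mol. Between the conductor-like model and SMD the barrier differs most for toluene: by 1.1 kcal/mol, SMD's being the higher. The charges are IAO charges. As drawn, C4 is the alkene carbon with the methyl group, C9 the alkene carbon bearing hydrogen, and C1 and C7 the methylene carbons; C1-C7 breaks, C1-C9 and C4-C7 each rise to a double bond, and C9-C4 drops to a single bond. Signs aside, the labelled atoms bear about as much charge at the transition state as at the reactant end of the path. In every 100 steps computed alike whose labelled atoms bear about as much charge, signs aside, at the transition state, acetonitrile in the conductor-like model lowers the barrier in 51, raises it in 16 and leaves it about the same in 33: this step belongs to the 33 with about the same barrier; in SMD acetonitrile raises this step's barrier.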